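Begin at the reactant end of the path, with the six-membered ring closed as drawn. The step is `CC(=O)[C:1]1=[CH:7][CH2:4][O:9][S@:2](=O)[CH2:3]1>>CC(=O)[C:1]([CH:7]=[CH2:4])=[CH2:3].O=[S:2]=[O:9]`

The step drawn here, read from left to right, is a retro-hetero-Diels-Alder loss of sulfur dioxide from a sultine to a diene.

The ring of the reactant runs from C1 through C7, C4, O9, S2 and C3 and closes back on C1. C1 carries the acetyl group and a double bond to C7. C3 and C4 are methylene carbons, C3 bonded to S2 and C4 bonded to O9. S2 also carries a second oxygen outside the ring.

Comparing the two sides of the drawing, two bonds break: C3-S2 and C4-O9. C3-C1 rises to a double bond. C7-C4 rises to a double bond. C1-C7 drops to a single bond. O9-S2 rises to a double bond, and S2 leaves with both of its oxygens as a separate molecule. The four carbons C3, C1, C7 and C4 stay linked in a chain, with the acetyl group on C1.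

What the drawing leaves open is how high the path reaches and where on it the transition state lies. Energies are given in electronic energy at B3LYP-D3(BJ)/def2-SVP in the gas phase, unless something else is named, and a barrier is counted from the minimum at the reactant end of the path. By bond order is meant the Wiberg bond order in the IAO basis, by charge the IAO charge.

The bonds to watch are C3-S2 and C4-O9, close to the reactant end of the stretch. 1% into the stretch of the path in which the bonds change, the electronic energy at B3LYP-D3(BJ)/def2-SVP in the gas phase stands at 5.3 kcal/mol above the minimum at the reactant end of the path; C3-S2 is 1.88 Å long (bond order 0.80), C4-O9 is 1.45 Å long (0.92).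

How high is the barrier to breaking C3-S2 and C4-O9? The path has a barrier in electronic energy above the minimum at the reactant end of the path at B3LYP-D3(BJ)/def2-SVP in the gas phase that comes to 23.8 kcal/mol. Beside it stands a barrier in electronic energy above the minimum at the reactant end of the path at ωB97M-V/def2-TZVP//B3LYP-D3(BJ)/def2-SVP in the gas phase that comes to 27.9 kcal/mol.

Where, on the way from the ring holding C3-S2 and C4-O9 to the open chain, does the transition state lie? The transition state lies at 48% of the stretch of the path in which the bonds change.

And how much of their change in bond order have C3-S2 and C4-O9 made at that point? The two breaking bonds have made 58% of their change in bond order at the transition state, on average: by that measure (under 40% early, over 60% late) it is central; where it lies on the way, in per cent of the stretch, is another measure. The path has a single stage.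

Turn once again to C3-S2 and C4-O9, one point along from the transition state. 49% into the stretch of the path in which the bonds change, the electronic energy at B3LYP-D3(BJ)/def2-SVP in the gas phase stands at 23.8 kcal/mol above the minimum at the reactant end of the path; C3-S2 is 2.30 Å long (bond order 0.38), C4-O9 is 2.01 Å long (0.37). The point at 49% of that stretch is not the path's end: its energy stands 11.6 kcal/mol above the minimum at the product end of the path. The calculation gives a reaction energy in electronic energy between the minima at the two ends of the path at B3LYP-D3(BJ)/def2-SVP in the gas phase that comes to 12.2 kcal/mol.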